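Bonds to make and break in `CC(=O)Oc1cccc[c:2]1[O:9]/[CH:8]=[N:6]/C>>CC(=O)Oc1cccc[c:2]1[N:6](C)[CH:8]=[O:9]`: C2-N6 is new, C2-O9 is lost. The step drawn here, read from left to right, is a Chapman rearrangement. The left side is an aryl imidate on a benzene ring, and two neighbouring ring carbons of that ring carry oxygen. One of these two is C2, which has no hydrogen and is bonded to O9. O9 links C2 to C8. C8 bears one hydrogen and has a double bond to N6, and N6 carries a methyl group beside C8. The other oxygen-bearing ring carbon sits right next to C2, and its oxygen belongs to an acetate ester. The right side is a formamide. N6 is now bonded to three carbons: the ring carbon C2, the methyl carbon and C8. O9 is bonded to C8 alone and has no bond to the ring. C8-N6 drops to a single bond. O9-C8 rises to a double bond. Note for later: the atom at C2 is oxygen on the left and nitrogen on the right, and the atom that C8 holds by a double bond is nitrogen on the left and oxygen on the right. Both levels are run on one set of geometries, from B3LYP-D3(BJ)/def2-SVP; electronic energies in the gas phase are used throughout; by reaction energy is meant the difference between the reactant and the product, each at its lowest located minimum. This step's reaction energy reads -21.3 kcal/mol at B3LYP/def2-SVP and -23.3 kcal/mol at B3LYP-D3(BJ)/def2-SVP: a shift of -2.0 kcal/mol. Among the 151 steps counted for this class, the median shift is -2.4 kcal/mol, with eight of ten between -3.4 kcal/mol and -1.7 kcal/mol; this step, one of those counted, lies inside that span. For a further step of this class, take 2.4 kcal/mol off the value at B3LYP/def2-SVP, and the result estimates its reaction energy at B3LYP-D3(BJ)/def2-SVP, with a margin of 1.0 kcal/mol (how far the span above reaches from its median); it is the shift's spread that the margin measures: how near either level comes to the true value is another matter. This step by the rule: -21.3 kcal/mol less 2.4 kcal/mol comes to -23.7 kcal/mol; the calculation at B3LYP-D3(BJ)/def2-SVP has -23.3 kcal/mol; 0.4 kcal/mol apart, inside the margin.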